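`CC[C:4](C)=[N+:1]=[N-:7].C[C:8]#[CH:2]`

Start from the drawings. Both reactions use the same diazo compound, `CC[C:4](C)=[N+:1]=[N-:7]`: C4 carries a methyl and an ethyl group and is bonded to N1, and N1 is bonded to the terminal nitrogen N7. The partner is an alkyne whose end carbon C2 bears a hydrogen and whose inner carbon C8 bears the group that varies. In full, the methyl member is `CC[C:4](C)=[N+:1]=[N-:7].C[C:8]#[CH:2]>>CC[C@@:4]1(C)[N:1]=[N:7][CH:2]=[C:8]1C`. The one change is that group: methyl in `[CH:2]#[C:8]C`, methoxy in `[CH:2]#[C:8]OC`. One member has a carbon attached to C8 and the other an oxygen. The change sits directly on an atom that gains a bond, with C4-C8 and N7-C2 as the two bonds that form.

From the structures alone, one would expect the question to come down to how the group alters the alkyne as a partner for the diazo compound. The forecaster reasoned that the diazo compound would act as a nucleophilic dipole and that the barrier would be set chiefly by how low the empty orbital of the alkyne would lie. It reasoned that a methyl group would be a weak donor doing little to that orbital. The forecaster argued that a methoxy group would push that orbital upward by conjugating an oxygen lone pair into the triple bond. That should make the alkyne a poorer acceptor and should raise the barrier of the methoxy member. The forecaster expected the methyl member to have the lower barrier and guessed a figure for the gap.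

Unless something else is named, an energy here is an electronic energy at ωB97M-V/def2-TZVP on geometries from B3LYP-D3(BJ)/def2-SVP in the gas phase, and a barrier is counted from the separated molecules. On the order of the two members, the blind forecast that the methyl member would have the lower barrier does not hold: the barrier in electronic energy above the separated molecules at ωB97M-V/def2-TZVP//B3LYP-D3(BJ)/def2-SVP in the gas phase for the methoxy member, 9.9 kcal/mol, is lower than that for the methyl member, 15.0 kcal/mol. The blind forecast of 2.5 kcal/mol for the gap by which the methyl member would lie below the other, both barriers taken in electronic energy above the separated molecules at ωB97M-V/def2-TZVP//B3LYP-D3(BJ)/def2-SVP in the gas phase, came out 7.6 kcal/mol too large. Going from the methyl group to the methoxy group on C8, the barrier in electronic energy above the separated molecules at ωB97M-V/def2-TZVP//B3LYP-D3(BJ)/def2-SVP in the gas phase of the methoxy member lies 5.1 kcal/mol below that of the methyl member.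

Now the two transition states. The bond orders are of Wiberg's kind, in the IAO basis and the charges are IAO charges, at B3LYP-D3(BJ)/def2-SVP. C8 carries the changed group. The bond to ask about is C4-C8. C4-C8 at the transition state of the methoxy member, 2.23 Å, is shorter than that bond at the transition state of the methyl member, 2.31 Å. The other forming bond, N7-C2, runs to the alkyne carbon that carries the hydrogen. N7-C2 at the transition state of the methoxy member, 2.45 Å, is longer than that bond at the transition state of the methyl member, 2.27 Å. As for the position along the path, the transition state is early in both members.

Where does the step end? Each product has a ring of five atoms: C4, N1, N7, C2 and C8. The reaction energy in electronic energy between the separate, relaxed molecules of the two sides at ωB97M-V/def2-TZVP//B3LYP-D3(BJ)/def2-SVP in the gas phase for the methoxy member, -71.0 kcal/mol, is lower than that for the methyl member, -59.8 kcal/mol. Beside the barriers above goes a second pair: the barrier in electronic energy above the separated molecules at B3LYP-D3(BJ)/def2-SVP in the gas phase for the methoxy member, 6.9 kcal/mol, is lower than that for the methyl member, 12.0 kcal/mol.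

Back at the transition states, the alkyne carbons come next. The charge on C8 at the transition state of the methyl member, -0.07 e, is more negative than that at the transition state of the methoxy member, 0.10 e. The charge on C2 at the transition state of the methyl member, -0.25 e, is more positive than that at the transition state of the methoxy member, -0.36 e. The two atoms on the diazo side that take new bonds are C4 and N7. The two members are about the same in the charge on C4 and the charge on N7, all at the transition state.

Does the charge on C2 at the transition state go along with the barrier here?

In this pair the lower barrier in electronic energy above the separated molecules at ωB97M-V/def2-TZVP//B3LYP-D3(BJ)/def2-SVP in the gas phase goes with the more negative charge on C2 at the transition state.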